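`C/[C:6](C(=O)C(F)(F)F)=[S+:2]\[O-:7].c1coc([C:9]#[CH:5])n1`

The ring in which the bonds change has five atoms, C6, S2, O7, C5 and C9, and the reaction of the oxazol-2-yl member carries their labels: `C/[C:6](C(=O)C(F)(F)F)=[S+:2]\[O-:7].c1coc([C:9]#[CH:5])n1>>C[C@:6]1(C(=O)C(F)(F)F)[S:2][O:7][CH:5]=[C:9]1c1ncco1`. In `C/[C:6](=[S+:2]\[O-:7])C(=O)C(F)(F)F`, C6 is double-bonded to S2, and S2 carries O7. C9 and C5 are the two ends of the triple bond in `[CH:5]#[C:9]c1ncco1`. C6-C9 is a new bond, and O7-C5 is a new bond. The trifluoromethyl member keeps `C/C(=[S+]\[O-])C(=O)C(F)(F)F` and takes `[CH:5]#[C:9]C(F)(F)F` as its other molecule. There a trifluoromethyl group stands on C9 where the oxazol-2-yl group stood. The one change therefore sits directly on an atom that takes on a new bond.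

Nothing can be said about that group until three things are known. Do the two barriers differ at all? Does C6-C9 stand differently from O7-C5 at the transition state? What charge sits on C9 there?

The barrier comes first. For the energies, the level is ωB97M-V/def2-TZVP//B3LYP-D3(BJ)/def2-SVP in the gas phase, the energies are given in electronic energy and a barrier is counted from the separated molecules, unless something else is named. Going from the trifluoromethyl member to the oxazol-2-yl member lowers the barrier in electronic energy above the separated molecules at ωB97M-V/def2-TZVP//B3LYP-D3(BJ)/def2-SVP in the gas phase by 2.4 kcal/mol, from 22.4 kcal/mol to 20.0 kcal/mol.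

A barrier leaves the structures of the two saddle points open. For what comes next, the charges are IAO charges and the bond orders are of Wiberg's kind, in the IAO basis, at B3LYP-D3(BJ)/def2-SVP. How far along the path do those saddle points stand? The calculation finds that the transition state is early in both members. The varied group stands on C9, and the bond to ask about is C6-C9. Has it moved ahead of O7-C5 in either member? O7-C5 and C6-C9 are about equally far along at the transition state of the trifluoromethyl member, and at the transition state of the oxazol-2-yl member, O7-C5 and C6-C9 are about equally far along. The two members are about the same in the mean share of their change in bond order that the two forming bonds have made, the charge on C6, the charge on O7 and the synchronicity, all at the transition state.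

That leaves the atom carrying the change. What charge does it hold? In the optimised structures, the charge on C9 at the transition state of the trifluoromethyl member, -0.15 e, is more negative than that at the transition state of the oxazol-2-yl member, -0.11 e. On the neighbouring atom the calculation places -0.06 e on C5 at the transition state of the trifluoromethyl member and -0.08 e on C5 at the transition state of the oxazol-2-yl member.

Where does each step end? Each closes a ring, for the oxazol-2-yl member that of `C[C@]1(C(=O)C(F)(F)F)SOC=C1c1ncco1`. Do the two ends differ? In the computed energies, the reaction energy in electronic energy between the separate, relaxed molecules of the two sides at ωB97M-V/def2-TZVP//B3LYP-D3(BJ)/def2-SVP in the gas phase for the trifluoromethyl member, -56.3 kcal/mol, and that for the oxazol-2-yl member, -56.4 kcal/mol, are about the same.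

Does the difference in barrier hang on the level of theory? For the level of the geometries, the barrier in electronic energy above the separated molecules at B3LYP-D3(BJ)/def2-SVP in the gas phase for the oxazol-2-yl member, 9.9 kcal/mol, is lower than that for the trifluoromethyl member, 11.7 kcal/mol.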